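In the step as drawn, `C(/[CH:2]=[CH:8]/c1cc(ccc1OC)OC)(=O)c1[nH]cc(Cl)c1.C1[CH:5]=[CH:7][CH:3]=[CH:9]1.c1ccc(Nc2c(Nc3ccccc3)c(=O)c2=O)cc1>>O(C)c1ccc(OC)cc1[C@@H:8]1[C@H:2]([C@@H:9]2C[C@H:5]1[CH:7]=[CH:3]2)C(=O)c1[nH]cc(c1)Cl.c1ccc(Nc2c(=O)c(c2Nc2ccccc2)=O)cc1`, the alkene carbon C8 carries a phenyl ring with two methoxy groups, and the alkene carbon C2 carries a ketone whose other side is a pyrrole ring with a chlorine on it. In the cyclopentadiene, C5-C7 and C3-C9 are the double bonds, C7-C3 joins them, and a methylene links C5 to C9. The diphenylsquaramide stands unchanged on both sides of the arrow. As drawn, the step is a Diels-Alder reaction of an unsaturated carbonyl compound with a squaramide beside it. Two bonds form: C8-C5 and C2-C9. C8-C2 drops to a single bond, C5-C7 and C3-C9 each drop to a single bond, and C7-C3 rises to a double bond.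

The forecaster reasoned that the ketone would polarise the alkene and make C8 the electrophilic end. It expected the squaramide to act as a donor to the ketone oxygen and to make the ketone side a better acceptor. That should favour C8-C5 as the more advanced bond. The forecaster also reasoned that the aryl ring would oppose this by reducing the electrophilicity of C8. That ring could also stabilise developing character at C8, which would favour some bonding at C2. From this the forecaster expected a moderate imbalance, with C8-C5 shorter than C2-C9 in the transition state. The forecaster reasoned that the aryl ring on C8 would raise the barrier by costing conjugation. It thought that the methoxy group and the pyrrole would weaken the acceptor and raise the barrier further. The squaramide should give some of that back at the ketone oxygen. The source of both energies and geometries is the neural network potential OrbMol v2. The potential aims to copy ωB97M-V with def2-TZVPD. Geometries and energies both carry a correction from a small network trained on similar steps at the potential's target DFT level.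

How long are the two new bonds at the transition state? The optimised structure has 2.04 Å for C8-C5 and 2.43 Å for C2-C9 at the saddle point. For comparison, the finished bonds stand at C8-C5 at 1.57 Å at the path's end and C2-C9 at 1.58 Å at the path's product end. The blind guess of 2.14 Å for C8-C5 at the saddle turned out 0.10 Å too long. On the other new bond, the forecast of 2.50 Å for C2-C9 proved 0.07 Å too long.

To say how far each bond has changed, bond orders are of Wiberg's kind, by GFN2-xTB. The two new bonds show a C8-C5 bond order of 0.40 at the transition state and a C2-C9 bond order of 0.19. The old alkene shows a C8-C2 bond order of 1.37. The cyclopentadiene carbons show a C5-C7 bond order of 1.41, a C7-C3 bond order of 1.38 and a C3-C9 bond order of 1.53.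

That leaves the energies. For what follows, barriers count from the path's first minimum, in gas-phase electronic energy; at the reactant end the molecules lie together as a single complex. The calculation returns a 16.8 kcal/mol barrier. The blind guess of 15.0 kcal/mol for the barrier came out 1.8 kcal/mol too low. The overall step has a reaction energy that comes to -19.7 kcal/mol, between the path's two minima, the products staying together as one complex. The barrier starts from a single arrangement and conformer of the partners, and a lower one is not ruled out. The drawing leaves out a hydrogen bond from a hydrogen on nitrogen of the diphenylsquaramide to a carbonyl oxygen (two bonds from C2), present at all three points. The drawing leaves out a hydrogen bond from another hydrogen on nitrogen of the diphenylsquaramide to a carbonyl oxygen (two bonds from C2), present at all three points. The carbonyl group on the alkene lies under the diene (endo), and the other approach is not told here.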